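Let us put on the board what the forecaster could see, and what it could not. It had the reactant `C#[C:8][C@@H:9](C)[CH2:6][OH:2]`, the two products `CCC=O` and `C#C`, the list of bonds that change, and the method. It had no number of the calculation.

We read the drawing ourselves. The hydroxyl hydrogen H2 leaves O2 and goes to C8. The alkynyl carbon C8 leaves C9. The hydrogen H6 moves from C6 to its neighbour C9, and C6-O2 rises to a double bond. Three bonds break and two bonds form.

Now the reasoning. The forecaster pictured the passage of H2 from O2 to C8 as a small, cramped cyclic arrangement. It thought that the alkynyl group should be a poor acceptor for that hydrogen. The forecaster reasoned that H6 would have to slide along toward a carbon that is giving up its substituent. In the forecaster's view nothing in the molecule would stabilise this, and the methyl group was thought to help only mildly. The forecaster concluded that the oxygen lone pairs would help only once the carbonyl group is substantially there. From this it expected a very high barrier. The forecaster argued that C9-C8 should be considerably stretched yet still partly bonded, since the departing fragment would still have to take up H2. It expected C6-H6 to be only modestly elongated, because the shift of H6 was thought to wait on a carbonyl group still developing. The forecaster judged that bond making and bond breaking would be roughly balanced, and it guessed a central transition state.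

We turn to the optimised saddle point, where the reacting atoms form a ring of six atoms. It carries a single imaginary frequency of 677i cm-1. We start with the carbon-carbon bond, which in the calculation goes from C9-C8 at 1.47 Å at the reactant end of the path to C9-C8 at 2.18 Å at the transition state. On this distance, the forecast of 2.15 Å for C9-C8 is 0.03 Å shorter than the calculated value and counts as a hit. Next we look at the hydrogen on the carbinol carbon: the computed structures have C6-H6 at 1.10 Å at the reactant end of the path and C6-H6 at 1.18 Å at the transition state. The forecast of 1.35 Å for C6-H6 is 0.17 Å longer than the calculated value.

How far have the bonds come? A word on bookkeeping: charges are IAO charges and bond orders are Wiberg bond orders in the IAO basis, at B3LYP-D3(BJ)/def2-SVP. For the hydroxyl hydrogen, O2-H2 has made 81% of its change in bond order at the transition state, and C8-H2 has made 80% of its change in bond order. For the migrating hydrogen, C6-H6 has made 27% of its change in bond order, and C9-H6 has made 19% of its change in bond order. Over the whole set, on average the several forming and breaking bonds stand at 56% of their change in bond order. As to where the saddle point lies, the blind forecast that the transition state would be central holds: this is a central transition state.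

The height remains. For the energies, what follows is electronic energy at ωB97M-V/def2-TZVP on geometries from B3LYP-D3(BJ)/def2-SVP in the gas phase wherever nothing else is named, with each barrier counted from the minimum at the reactant end of the path. The climb from the alcohol comes out as a barrier of 88.9 kcal/mol in electronic energy above the minimum at the reactant end of the path at ωB97M-V/def2-TZVP//B3LYP-D3(BJ)/def2-SVP in the gas phase. Against that figure, the blind forecast of 72.0 kcal/mol for the barrier in electronic energy above the minimum at the reactant end of the path at ωB97M-V/def2-TZVP//B3LYP-D3(BJ)/def2-SVP in the gas phase lies 16.9 kcal/mol under the calculated value.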